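We begin at the reactant end of the path and put the structures on the board: `COC(=O)[N-:4]/[N+:7](C)=[N:3]/C.C1C[CH:2]=[CH:8]O1>>COC(=O)[N:4]1[N:7](C)[N:3](C)[C@H:8]2OCC[C@@H:2]12`. The step drawn here, read from left to right, is a 1,3-dipolar cycloaddition of an azimine to an alkene.

The partner on the left, `C/[N:3]=[N+:7](\C)[N-:4]C(=O)OC`, is a chain of three nitrogens. N4 carries the formal negative charge and the methoxycarbonyl group; N7, the middle atom, carries the formal positive charge and a methyl group; N3 carries a methyl group and is drawn with a double bond to N7. The partner on the right, `[CH:2]1=[CH:8]OCC1`, is a five-membered ring with one oxygen in it. Its double bond joins C2 and C8. C8 is the carbon bonded to the ring oxygen, and C2 is bonded to a ring methylene group.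

Reading across the arrow, we see two bonds form: N3-C8 and N4-C2. C8-C2 drops to a single bond, and N3-N7 drops to a single bond as well. The product holds a new five-membered ring, fused to the oxygen ring. Its atoms are N4, N7, N3, C8 and C2.

Three things are open for us: where the transition state lies, how high it stands, and how N3-C8 and N4-C2 share their change. Two conventions go on the board now. Unless something else is named, an energy here is an electronic energy at B3LYP-D3(BJ)/def2-SVP in the gas phase, and a barrier is counted from the complex of the two partners. The bond orders are of Wiberg's kind, in the IAO basis and the charges are IAO charges.

On the climb we keep our eyes on N3-C8 and N4-C2. 25% into the stretch of the path in which the bonds change, the electronic energy at B3LYP-D3(BJ)/def2-SVP in the gas phase stands at 10.1 kcal/mol above the complex of the two partners; N3-C8 is 2.43 Å long (bond order 0.13), N4-C2 is 2.38 Å long (0.13).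

Where does the transition state lie? The transition state comes at 50% of the stretch of the path in which the bonds change. How high does it stand? The calculation gives a barrier of 14.7 kcal/mol in electronic energy above the complex of the two partners at B3LYP-D3(BJ)/def2-SVP in the gas phase, beside a barrier of 21.3 kcal/mol in electronic energy above the complex of the two partners at ωB97M-V/def2-TZVP//B3LYP-D3(BJ)/def2-SVP in the gas phase. Judged by the bonds, is this transition state early or late? Judged by how far the bond changes have come, the transition state is early. Which of the two new bonds has come further there? At the transition state, N4-C2 and N3-C8 are about equally far along. And along the path, do N4-C2 and N3-C8 change together or one after the other? Along the path N4-C2 and N3-C8 change together. Where does each of them reach half of its change? N3-C8 reaches half of its change at 60% of the stretch of the path in which the bonds change, and N4-C2 reaches half of its change at 58% of that stretch. The path has a single stage. The transition state on this path has the endo shape: the rest of the alkene's ring, the ring that holds C8 and C2, points to the side of N7.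

Beyond the saddle point we look once more at N3-C8 and N4-C2. 99% into the stretch of the path in which the bonds change, the electronic energy at B3LYP-D3(BJ)/def2-SVP in the gas phase stands at 25.0 kcal/mol below the complex of the two partners; N3-C8 is 1.53 Å long (bond order 0.96), N4-C2 is 1.57 Å long (0.91). The point at 99% of that stretch is not the path's end: its energy stands 10.9 kcal/mol above the minimum at the product end of the path. The step comes out with a reaction energy of -35.9 kcal/mol in electronic energy between the minima at the two ends of the path at B3LYP-D3(BJ)/def2-SVP in the gas phase.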